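On the left of the drawn step, `C=C(c1ccco1)/[CH:3]=[CH:1]\[CH:9]=[CH:7]/[CH3:4]>>C=C(c1ccco1)[CH2:3]/[CH:1]=[CH:9]\[CH:7]=[CH2:4]`, C3 is a chain carbon that sits next to the carbon bearing the furan ring and a methylene end. C3 is joined to C1, C1 to C9, C9 to C7, and C7 to the methyl carbon C4, which holds H4. On the right, the former H4 sits on C3 and C4 has become a methylene end. So H4-C3 forms and H4-C4 breaks. In the chain, C4-C7 rises to a double bond and C9-C1 rises to a double bond. C7-C9 drops to a single bond and C1-C3 drops to a single bond.

The step drawn here, read from left to right, is a [1,5]-sigmatropic hydrogen shift.

From these structures, the forecaster expected one concerted hydrogen move with no intermediate, so the path should run in one stage. The forecaster reasoned that C3 would leave the conjugated array of furan, methylene and chain, so the product should lie above the reactant. The forecaster concluded that the transition state should then be late. The forecaster expected the two bond changes to go together. The forecaster judged that the lost conjugation would add to the barrier of a hydrogen shift in a simple cis diene.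

The path can now be followed through the calculation. What follows is electronic energy at B3LYP-D3(BJ)/def2-SVP in the gas phase, with each barrier counted from the minimum at the reactant end of the path, wherever nothing else is named. By bond order is meant the Wiberg bond order in the IAO basis.

For H4 on its way from C4 to C3, at 49% of the stretch of the path in which the bonds change, the electronic energy at B3LYP-D3(BJ)/def2-SVP in the gas phase is 34.1 kcal/mol above the minimum at the reactant end of the path, with H4-C3 at 1.51 Å (bond order 0.38), H4-C4 at 1.38 Å (0.52). Where does the transition state lie? The transition state is reached at 52% of the stretch of the path in which the bonds change. For this climb the calculation gives a barrier that comes to 38.0 kcal/mol in electronic energy above the minimum at the reactant end of the path at ωB97M-V/def2-TZVP//B3LYP-D3(BJ)/def2-SVP in the gas phase. Next to it stands a barrier that comes to 34.3 kcal/mol in electronic energy above the minimum at the reactant end of the path at B3LYP-D3(BJ)/def2-SVP in the gas phase. The blind forecast of 38.0 kcal/mol for the barrier in electronic energy above the minimum at the reactant end of the path at B3LYP-D3(BJ)/def2-SVP in the gas phase came out 3.7 kcal/mol too high.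

How far along is the transition state, judged by its bonds? The blind forecast that the transition state would be late does not hold: early or late is judged here by the bond orders: on average the two forming and breaking bonds have come 49% of their way at the transition state (early under 40%, late over 60%), which makes it central; the place on the way, in per cent of the stretch, is a second measure. Do the two bonds change together or one after the other? The blind forecast that the two bonds would change together along the path holds: along the path H4-C4 and H4-C3 change together. The forecast that the path would run in one stage holds: along the path the bonds change in one stage.

Then, for H4 once more, at 97% of the stretch of the path in which the bonds change, the electronic energy at B3LYP-D3(BJ)/def2-SVP in the gas phase is 15.0 kcal/mol above the minimum at the reactant end of the path, with H4-C3 at 1.11 Å (bond order 0.86), H4-C4 at 2.04 Å (0.05). At 97% of that stretch the path is not yet at its end: the energy there lies 12.1 kcal/mol above the minimum at the product end of the path. Between the two ends lies a 2.9 kcal/mol reaction energy in electronic energy between the minima at the two ends of the path at B3LYP-D3(BJ)/def2-SVP in the gas phase.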